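A: The forecaster could see the drawn structures, the bonds that change, the level, the medium and the question put to it, while every number of the calculation stayed hidden from it. The drawing is this: `N#Cc1ccc(-c2ccccc2[C:1]2=[CH:4][C:2](=[O:3])[C:7](=[O:6])[O:10]2)cc1>>N#Cc1ccc(-c2ccccc2[C:1]([CH:4]=[C:2]=[O:3])=[O:10])cc1.[C-:7]#[O+:6]`.

B: Read it for me, atom by atom. What stands on the left?

A: A five-membered ring of C1, C4, C2, C7 and O10. C1 and C4 share the ring double bond, C2 carries the carbonyl oxygen O3, and C7 carries the carbonyl oxygen O6. C1 also bears a biphenyl unit whose remote ring holds the cyano group.

B: And on the right?

A: O10 is a carbonyl oxygen on C1, C1-C4 is now a single bond, the chain C4, C2 and O3 is a ketene, and C7 has gone off with O6 as carbon monoxide.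

The step drawn here, read from left to right, is a loss of carbon monoxide from a furan-2,3-dione to an alpha-oxoketene.

B: So two bonds break, O10-C7 and C7-C2, both at the same carbon. What did the forecaster make of that pair?

A: The forecaster reasoned that stretching O10-C7 would give a fragment at C7 already on its way to carbon monoxide. It reasoned that the negative charge left on O10 would spread over the conjugated enone. The forecaster argued that stretching C7-C2 first would leave a much less stabilised carbanion. The forecaster concluded that O10-C7 should end up clearly longer at the transition state, and that C7-C2 should stretch much less.

B: And the height of the climb?

A: The forecaster thought that the loss of cyclic conjugation and of bonding to a carbonyl carbon would cost real energy. It reasoned that the stability of carbon monoxide should pay part of that back. The forecaster judged from that balance what the barrier should be.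

B: What look did it give the transition state?

A: The forecaster expected the heavy reorganisation of the pi system to put the transition state around the middle of the path.

B: Then let us take the calculation, beginning with the climb. How high is it?

A: Barriers are counted from the reactant at its lowest located minimum; unless something else is named they are given in free energy (low modes after Grimme, 1 M), in the gas phase, at ωB97M-V/def2-TZVP//B3LYP-D3(BJ)/def2-SVP. The calculation gives a barrier of 23.5 kcal/mol in free energy (low modes after Grimme, 1 M) above the reactant at its lowest located minimum at ωB97M-V/def2-TZVP//B3LYP-D3(BJ)/def2-SVP in the gas phase. The blind forecast of 30.0 kcal/mol for the barrier in free energy (low modes after Grimme, 1 M) above the reactant at its lowest located minimum at ωB97M-V/def2-TZVP//B3LYP-D3(BJ)/def2-SVP in the gas phase came out 6.5 kcal/mol too high.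

B: What does the step yield overall, from one side of the arrow to the other?

A: The two sides are separated by a reaction energy of -1.3 kcal/mol in free energy (low modes after Grimme, 1 M) between the separate, relaxed molecules of the two sides at ωB97M-V/def2-TZVP//B3LYP-D3(BJ)/def2-SVP in the gas phase.

B: Now the geometry. Take the carbon-oxygen bond of the pair.

A: The path opens with O10-C7 at 1.39 Å at the reactant end of the path and arrives at O10-C7 at 2.07 Å at the transition state. The forecast of 2.05 Å for O10-C7 came out 0.02 Å too short, which counts as a hit.

B: And the carbon-carbon bond?

A: Here the path opens with C7-C2 at 1.56 Å at the reactant end of the path and arrives at C7-C2 at 2.07 Å at the transition state. The forecast of 1.75 Å for C7-C2 came out 0.32 Å too short.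

B: Lengths alone leave the electrons out of it. What do the bond orders say at that point?

A: The charges are IAO charges and the bond orders are of Wiberg's kind, in the IAO basis, at B3LYP-D3(BJ)/def2-SVP. For the pair, the bond order of C7-C2 at the transition state, 0.37, is larger than that of O10-C7, 0.25. Around them the saddle point shows a bond order of 1.57 for O10-C1 at the transition state, a bond order of 2.39 for C7-O6 and a bond order of 1.43 for C2-C4.

B: Which bond carries the motion across the saddle?

A: The saddle point has a single imaginary frequency of 273i cm-1. Of the stretching of the two breaking bonds in the imaginary mode, O10-C7 makes up 36%. Of the stretching of the two breaking bonds in the imaginary mode, C7-C2 makes up 64%.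

B: How do the bonds run along the path, and how far have they come at the top?

A: Along the path the bonds change in one stage, and along the path C7-C2 lags behind O10-C7. O10-C7 stands at 76% of its change in bond order at the transition state, and C7-C2 stands at 58% of its change in bond order. The two breaking bonds have made 67% of their change in bond order on average. The blind forecast that the transition state would be central does not hold: the transition state is late.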